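The groups come before anything else. The alkyne `C1CC1[C:8]#[CH:1]` carries a cyclopropyl group on C8 and a hydrogen on C1. The ylide `C[N+:7](=[CH2:9])[CH2-:2]` carries a methyl group on N7, and its carbon ends C2 and C9 are bare methylenes. In the vinyl member the ylide is `C=C/[CH:9]=[N+:7](/C)[CH2-:2]`: one hydrogen on C9 gives way to a vinyl group, directly on an atom that gains a bond. Nothing else differs between the two.

What do the two new bonds make? The hydrogen member is drawn as `C[N+:7](=[CH2:9])[CH2-:2].C1CC1[C:8]#[CH:1]>>C[N:7]1[CH2:9][CH:1]=[C:8](C2CC2)[CH2:2]1`. C9-C1 and C2-C8 form, and a ring of five atoms closes around N7. In the product C9-N7 drops to a single bond, and C1-C8, the triple bond of the alkyne, ends as the double bond of the ring.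

What should a vinyl group on C9 do? The forecaster reasoned that conjugation would spread the ylide charge over the extra double bond and stabilise the reactant. It expected part of that stabilisation to be lost at the transition state with C9 turning its p orbital toward C1. The forecaster also expected the vinyl group to stand in the way of the approach to the alkyne. The forecaster concluded that the hydrogen member would have the lower barrier, and it guessed a size for the gap.

Energies are given in electronic energy at ωB97M-V/def2-TZVP//B3LYP-D3(BJ)/def2-SVP in the gas phase and a barrier is counted from the separated molecules, unless something else is named. As to the two barriers, the blind forecast that the hydrogen member would have the lower barrier holds: the barrier in electronic energy above the separated molecules at ωB97M-V/def2-TZVP//B3LYP-D3(BJ)/def2-SVP in the gas phase for the vinyl member, 2.7 kcal/mol, is higher than that for the hydrogen member, 1.0 kcal/mol. The blind forecast of 3.0 kcal/mol for the gap by which the hydrogen member would lie below the other, both barriers taken in electronic energy above the separated molecules at ωB97M-V/def2-TZVP//B3LYP-D3(BJ)/def2-SVP in the gas phase, came out 1.3 kcal/mol too large, which counts as a hit. Set side by side in the calculation, the barrier in electronic energy above the separated molecules at ωB97M-V/def2-TZVP//B3LYP-D3(BJ)/def2-SVP in the gas phase of the vinyl member lies 1.7 kcal/mol above that of the hydrogen member.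

What does the group on C9 do to the bond that C9 itself makes? Bond orders are Wiberg bond orders in the IAO basis, at B3LYP-D3(BJ)/def2-SVP. The two members are about the same in the C9-C1 distance and the mean share of their change in bond order that the two forming bonds have made, all at the transition state.

Attention moves to the opposite end of the ylide, where C2 meets C8. There, C2-C8 at the transition state of the hydrogen member, 2.53 Å, is longer than that bond at the transition state of the vinyl member, 2.36 Å. Within the hydrogen member, C9-C1 at the transition state of the hydrogen member, 2.52 Å, and C2-C8, 2.53 Å, are about the same, and C9-C1 and C2-C8 are about equally far along at the transition state of the hydrogen member. In the vinyl member, C9-C1 at the transition state of the vinyl member, 2.50 Å, is longer than C2-C8, 2.36 Å, and C2-C8 and C9-C1 are about equally far along at the transition state of the vinyl member.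

How evenly do the two bonds change? The computed structures give this answer: the synchronicity at the transition state of the vinyl member, 0.89, is smaller than that at the transition state of the hydrogen member, 0.97. Where on the path do these saddle points stand? The transition state is early in both members.

Where does the step end? The reaction energy in electronic energy between the separate, relaxed molecules of the two sides at ωB97M-V/def2-TZVP//B3LYP-D3(BJ)/def2-SVP in the gas phase for the hydrogen member, -86.5 kcal/mol, is lower than that for the vinyl member, -81.6 kcal/mol.

Does the C2-C8 distance at the transition state go along with the barrier in this pair?

In this pair the lower barrier in electronic energy above the separated molecules at ωB97M-V/def2-TZVP//B3LYP-D3(BJ)/def2-SVP in the gas phase goes with the longer C2-C8 distance at the transition state.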